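Start with what sits on the reacting atoms. In `C1CC1[CH:1]=[CH2:4]` the alkene carbon C1 carries the cyclopropyl ring, and C4 is a bare methylene end. In `[CH:6]#[N+:7][CH2-:2]` the positive nitrogen N7 stands between C6, which has one hydrogen, and C2, a methylene end with the negative charge. The step as drawn is `[CH:6]#[N+:7][CH2-:2].C1CC1[CH:1]=[CH2:4]>>C1CC1[C@@H:1]1[CH:6]=[N:7][CH2:2][CH2:4]1`. The step drawn here, read from left to right, is a 1,3-dipolar cycloaddition of a nitrile ylide to an alkene. C6-C1 and C2-C4 form, C1-C4 drops to a single bond, and C6-N7 drops to a double bond. The product has a five-membered ring with one nitrogen in it, and the cyclopropyl ring stays on as a side group.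

What does the drawing alone suggest? The forecaster reasoned that the ylide was high in energy and nearly linear. It thought a small bend should be enough to reach the transition state. The forecaster judged that the frontier orbitals of the ylide sat close to those of a simple alkene. The cyclopropyl group on C1 was expected to push the barrier up somewhat. The forecaster reasoned that two new sigma bonds replaced two pi bonds over the whole step. It expected a high-energy ylide to end as a stable cyclic imine with energy released.

How high is the step? Here the level is ωB97M-V/def2-TZVP//B3LYP-D3(BJ)/def2-SVP in the gas phase, energies are told in electronic energy and a barrier is measured from the separated molecules, save where something else is named. The calculation gives a barrier that comes to 8.5 kcal/mol in electronic energy above the separated molecules at ωB97M-V/def2-TZVP//B3LYP-D3(BJ)/def2-SVP in the gas phase. The blind forecast of 7.0 kcal/mol for the barrier in electronic energy above the separated molecules at ωB97M-V/def2-TZVP//B3LYP-D3(BJ)/def2-SVP in the gas phase turned out 1.5 kcal/mol too low, which counts as a hit.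

That one saddle point can be quoted in several ways. Zero-point energy comes next, with a barrier that comes to 9.9 kcal/mol in electronic energy with zero-point energy above the separated molecules at ωB97M-V/def2-TZVP//B3LYP-D3(BJ)/def2-SVP in the gas phase. The enthalpy of activation is the heat that must go in to bring the starting molecules up to the saddle point, with vibrations and thermal motion counted and the entropy term left out. Enthalpy gives a barrier that comes to 9.2 kcal/mol in enthalpy above the separated molecules at ωB97M-V/def2-TZVP//B3LYP-D3(BJ)/def2-SVP in the gas phase. Free energy brings a barrier that comes to 21.4 kcal/mol in free energy (harmonic, 1 atm) above the separated molecules at ωB97M-V/def2-TZVP//B3LYP-D3(BJ)/def2-SVP in the gas phase. The Grimme treatment of the low modes gives a barrier that comes to 21.8 kcal/mol in free energy (low modes after Grimme, 1 atm) above the separated molecules at ωB97M-V/def2-TZVP//B3LYP-D3(BJ)/def2-SVP in the gas phase. A change of standard state brings a barrier that comes to 19.5 kcal/mol in free energy (harmonic, 1 M) above the separated molecules at ωB97M-V/def2-TZVP//B3LYP-D3(BJ)/def2-SVP in the gas phase. Both changes at once leave a barrier that comes to 19.9 kcal/mol in free energy (low modes after Grimme, 1 M) above the separated molecules at ωB97M-V/def2-TZVP//B3LYP-D3(BJ)/def2-SVP in the gas phase.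

All of that counts from the separated molecules. The two partners also form a complex at the reactant end of the path, and the count can start there. From that complex the calculation has a barrier that comes to 11.5 kcal/mol in electronic energy above the complex of the two partners at ωB97M-V/def2-TZVP//B3LYP-D3(BJ)/def2-SVP in the gas phase. The enthalpy count from the same start is a barrier that comes to 10.9 kcal/mol in enthalpy above the complex of the two partners at ωB97M-V/def2-TZVP//B3LYP-D3(BJ)/def2-SVP in the gas phase. The free-energy count with the Grimme low modes is a barrier that comes to 14.2 kcal/mol in free energy (low modes after Grimme, 1 M) above the complex of the two partners at ωB97M-V/def2-TZVP//B3LYP-D3(BJ)/def2-SVP in the gas phase.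

Now to where the step leads. On the energy of the whole step, the blind forecast of -68.0 kcal/mol for the reaction energy in electronic energy between the separate, relaxed molecules of the two sides at ωB97M-V/def2-TZVP//B3LYP-D3(BJ)/def2-SVP in the gas phase turned out 7.4 kcal/mol too high. The step closes with a reaction energy that comes to -75.4 kcal/mol in electronic energy between the separate, relaxed molecules of the two sides at ωB97M-V/def2-TZVP//B3LYP-D3(BJ)/def2-SVP in the gas phase. The path itself shows a reaction energy that comes to -72.0 kcal/mol in electronic energy between the minima at the two ends of the path at ωB97M-V/def2-TZVP//B3LYP-D3(BJ)/def2-SVP in the gas phase. It also carries a reaction energy that comes to -64.5 kcal/mol in electronic energy between the minima at the two ends of the path at B3LYP-D3(BJ)/def2-SVP in the gas phase.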